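`COC[N:5]=[N+:7]=[N-:9].C/[CH:2]=[CH:3]/OC(F)(F)F`

Today we look at one position in one reaction, the group on N5, and at the four groups tried there: methoxymethyl, isopropyl, ethyl and allyl. Start with the methoxymethyl member as drawn, labels on the reacting atoms: `COC[N:5]=[N+:7]=[N-:9].C/[CH:2]=[CH:3]/OC(F)(F)F>>COC[N:5]1[N:7]=[N:9][C@H:3](OC(F)(F)F)[C@H:2]1C`. One partner stays the same in all four members, `C/[CH:2]=[CH:3]/OC(F)(F)F`. You can read it straight off: a double bond between C2 and C3, a methyl group on C2, and on C3 an oxygen that carries a trifluoromethyl group. The other partner is the one that varies. You have `COC[N:5]=[N+:7]=[N-:9]`, `CC(C)[N:5]=[N+:7]=[N-:9]`, `CC[N:5]=[N+:7]=[N-:9]` and `C=CC[N:5]=[N+:7]=[N-:9]`, each a chain of three nitrogens, N5, N7 and N9, with the group on N5, a formal positive charge on N7 and a formal negative charge on N9.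

What do all four members share? Follow the labels across the arrow. Two bonds form, N5-C2 and N9-C3, and as drawn no bond breaks. The double bond C2-C3 drops to a single bond, and N5-N7 drops to a single bond as well. At the transition state the reacting atoms form a ring of five atoms. In the drawn product, N5, N7, N9, C3 and C2 make up a five-membered ring, and the formal charges of the nitrogen chain are gone.

Now, where does the variation sit? Directly on N5, one of the two nitrogens that take up a new bond. The group is attached to the atom that becomes bonded to C2, and it stands at the opposite end of the nitrogen chain from N9. What differs from group to group? In every member the atom bonded to N5 is a carbon, so sort the members by that carbon. In the methoxymethyl, ethyl and allyl members it is a methylene carbon with one further neighbour: an oxygen in the methoxymethyl member, a methyl carbon in the ethyl member, and a carbon of a double bond in the allyl member. In the isopropyl member that carbon holds one hydrogen and two methyl groups, and this member forms a group of its own. You can also sort by what lies further out: the methoxymethyl member alone has an oxygen in the group on N5, and the allyl member alone has a second double bond.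

That leaves you with three open questions. How high is the barrier for each group? Which other quantity changes from member to member along with it? And how evenly do the two new bonds come in?

For the first question we need energies. Here the level is ωB97M-V/def2-TZVP//B3LYP-D3(BJ)/def2-SVP in the gas phase, energies are told in electronic energy and a barrier is measured from the separated molecules, save where something else is named. Take the member with the oxygen in its group and the member with the branched carbon: the barrier in electronic energy above the separated molecules at ωB97M-V/def2-TZVP//B3LYP-D3(BJ)/def2-SVP in the gas phase for the methoxymethyl member, 24.2 kcal/mol, and that for the isopropyl member, 23.8 kcal/mol, are about the same. Now the ethyl and allyl groups, each joined to N5 through a methylene carbon: the barrier in electronic energy above the separated molecules at ωB97M-V/def2-TZVP//B3LYP-D3(BJ)/def2-SVP in the gas phase for the ethyl member, 23.2 kcal/mol, and that for the allyl member, 23.0 kcal/mol, are about the same. How wide is the spread? The four barriers lie within a range of 1.2 kcal/mol between the lowest and the highest value of the barrier in electronic energy above the separated molecules at ωB97M-V/def2-TZVP//B3LYP-D3(BJ)/def2-SVP in the gas phase in the series.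

On to the second question, one quantity at a time. Begin with the reaction energy, and keep the barriers you have just seen beside it. In rising order of the reaction energy in electronic energy between the separate, relaxed molecules of the two sides at ωB97M-V/def2-TZVP//B3LYP-D3(BJ)/def2-SVP in the gas phase: the methoxymethyl member, -33.7 kcal/mol; the ethyl member, -32.3 kcal/mol, and the allyl member, -32.2 kcal/mol, and the isopropyl member, -31.5 kcal/mol, about the same.

The next quantity needs a definition. By bond order is meant the Wiberg bond order in the IAO basis, at B3LYP-D3(BJ)/def2-SVP. With that in hand, ask where the transition state stands on the way from the reactants to the ring. The transition state is early in all four members.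

Is one of the two new bonds in front of the other? Take the methoxymethyl group again: N5-C2 has made 34% of its change in bond order at the transition state of the methoxymethyl member, and N9-C3 has made 36% of its change in bond order. N9-C3 and N5-C2 are about equally far along at the transition state of the methoxymethyl member.

Does the branched carbon on N5 alter the balance? Look at the bond that forms at the nitrogen carrying it: N5-C2 has made 35% of its change in bond order at the transition state of the isopropyl member, and N9-C3 has made 35% of its change in bond order. N9-C3 and N5-C2 are about equally far along at the transition state of the isopropyl member.

The ethyl and allyl groups are still to come. On average the two forming bonds stand at 35% of their change in bond order at the transition state of the ethyl member, and on average the two forming bonds stand at 36% of their change in bond order at the transition state of the allyl member. Bond by bond, N9-C3 and N5-C2 are about equally far along at the transition state of the ethyl member, and N5-C2 and N9-C3 are about equally far along at the transition state of the allyl member.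

That brings you to the third question, how evenly the bonds change in each member. For the two groups with an oxygen or a methyl carbon next to the methylene, the calculation puts a synchronicity of 0.98 at the transition state of the methoxymethyl member and a synchronicity of 0.99 at the transition state of the ethyl member. Beside these stand a synchronicity of 1.00 at the transition state of the allyl member and a synchronicity of 1.00 at the transition state of the isopropyl member.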